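I start from the drawing. `[CH2:2]=[N+:8]=[N-:9].CCN(C)[C:1]#[N:6]>>CCN(C)[C:1]1=[N:6][N:9]=[N:8][CH2:2]1` is the hydrogen member. C2 is the carbon end of the diazo unit and carries two hydrogens. N9 is the terminal nitrogen of that unit. On the other partner, C1 is the carbon of the cyano group and bears an amino nitrogen with an ethyl group and a methyl group. N6 is the cyano nitrogen. The methyl member starts from `C[CH:2]=[N+:8]=[N-:9]`. One hydrogen on C2 has become a methyl group, and everything else stays as it was.

I place the change exactly. C2-C1 is a new bond. The methyl group sits directly on C2, an atom of that bond. N9-N6 is the other new bond, at the opposite end of the diazo unit. The two bonds close a ring of five atoms, C1-N6 drops from a triple to a double bond, and C2-N8 drops to a single bond. Three questions are open. What does the methyl group do to the barrier? What happens at C2 in the transition state? Where does the step end?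

I need energies now. Energies are given in electronic energy at ωB97M-V/def2-TZVP//B3LYP-D3(BJ)/def2-SVP in the gas phase, unless something else is named, and a barrier is counted from the separated molecules. I take the barrier at once. In the calculation, going from the hydrogen member to the methyl member lowers the barrier in electronic energy above the separated molecules at ωB97M-V/def2-TZVP//B3LYP-D3(BJ)/def2-SVP in the gas phase by 2.2 kcal/mol, from 21.1 kcal/mol to 18.9 kcal/mol.

Next I look inside each transition state. The bond orders are of Wiberg's kind, in the IAO basis and the charges are IAO charges, at B3LYP-D3(BJ)/def2-SVP. As for the position along the path, the transition state is early in both members. The methyl group sits on C2. I ask about C2-C1, then about N9-N6, then about the charges on the other reacting atoms. How long is each new bond, and what charge do N9, C1 and N6 carry? The two members are about the same in the C2-C1 distance, the N9-N6 distance, the charge on N9, the charge on C1 and the charge on N6, all at the transition state. I commit to that and move to the atom that carries the change. What charge sits on C2? The charge on C2 at the transition state of the hydrogen member, -0.32 e, is more negative than that at the transition state of the methyl member, -0.14 e.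

I go to the end of the step, with the ring closed in both members. The reaction energy in electronic energy between the separate, relaxed molecules of the two sides at ωB97M-V/def2-TZVP//B3LYP-D3(BJ)/def2-SVP in the gas phase for the hydrogen member, -26.9 kcal/mol, is higher than that for the methyl member, -28.7 kcal/mol.

One last check on the barriers, with the method that built the geometries. The barrier in electronic energy above the separated molecules at B3LYP-D3(BJ)/def2-SVP in the gas phase for the hydrogen member, 18.1 kcal/mol, is higher than that for the methyl member, 16.4 kcal/mol.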